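What path does the step `CO[C:2](=[CH2:3])/[C:4](C(F)(F)F)=[CH:5]\[CH3:1]>>CO/[C:2]([CH3:3])=[C:4](\C(F)(F)F)[CH:5]=[CH2:1]` follow, and how high is its barrier?

C3 is a methylene end, double-bonded to C2, which carries the methoxy group. C2 is joined to C4, which carries the trifluoromethyl group and is double-bonded to C5. C5 bears C1, a methyl carbon that holds H1. As drawn, H1-C1 breaks and H1-C3 forms. C1-C5 rises to a double bond, and so does C4-C2, while C5-C4 drops to a single bond, and so does C2-C3. As drawn, from left to right, this step is a [1,5]-sigmatropic hydrogen shift.

The forecaster reasoned that C1, C5, C4, C2, C3 and H1 would close a ring at the transition state. Both carbon-hydrogen bonds should be partly present as H1 crosses, so the forecaster expected a single transition state and no intermediate. The effects of the methoxy group on C2 and the trifluoromethyl group on C4 should partly cancel. The forecaster reasoned that a nearly balanced reaction would put the transition state at the middle of the path, with neither bond change preceding the other. The forecaster thought that the barrier would come from bringing C1 and C3 together with loss of conjugation.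

Now to the calculation. The setting, unless another is named: electronic energy, B3LYP-D3(BJ)/def2-SVP, the gas phase, with a barrier measured from the minimum at the reactant end of the path. The bond orders are of Wiberg's kind, in the IAO basis.

Look at H1 between C3 and C1: at 26% of the stretch of the path in which the bonds change, the electronic energy at B3LYP-D3(BJ)/def2-SVP in the gas phase is 23.8 kcal/mol above the minimum at the reactant end of the path, with H1-C3 at 1.78 Å (bond order 0.13), H1-C1 at 1.15 Å (0.80).

Where does the transition state lie on this stretch? The transition state lies at 49% of the stretch of the path in which the bonds change.

How far have the two bonds to H1 moved by then? The blind forecast that the transition state would be central holds: at the transition state the two forming and breaking bonds stand, on average, at 51% of their change in bond order; under 40% counts as early and over 60% as late, so it is central; the per cent of the stretch measures something else, the place on the way.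

Do H1-C1 and H1-C3 change together or one after the other? The blind forecast that the two bonds would change together along the path holds: along the path H1-C1 and H1-C3 change together. Bond by bond, H1-C1 has made half of its change by 47% of the stretch of the path in which the bonds change, and H1-C3 has made half of its change by 49% of that stretch.

As for the shape of the path, the blind forecast that the path would run in one stage holds: the path has a single stage.

How high is the climb? The calculation gives a barrier of 39.3 kcal/mol in electronic energy above the minimum at the reactant end of the path at ωB97M-V/def2-TZVP//B3LYP-D3(BJ)/def2-SVP in the gas phase. The path's own figure is a barrier of 34.7 kcal/mol in electronic energy above the minimum at the reactant end of the path at B3LYP-D3(BJ)/def2-SVP in the gas phase. The blind forecast of 35.0 kcal/mol for the barrier in electronic energy above the minimum at the reactant end of the path at B3LYP-D3(BJ)/def2-SVP in the gas phase was 0.3 kcal/mol too high, which counts as a hit.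

On the descent, H1 stands between the same two carbons, C3 and C1: at 76% of the stretch of the path in which the bonds change, the electronic energy at B3LYP-D3(BJ)/def2-SVP in the gas phase is 23.0 kcal/mol above the minimum at the reactant end of the path, with H1-C3 at 1.13 Å (bond order 0.82), H1-C1 at 1.82 Å (0.10). From the point at 76% of that stretch the energy has 19.0 kcal/mol yet to fall to the minimum at the product end of the path. The step has a reaction energy of 4.0 kcal/mol in electronic energy between the minima at the two ends of the path at B3LYP-D3(BJ)/def2-SVP in the gas phase.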